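The first thought on seeing `C[Si](C)(C)O[C:9]([CH2:2][SiH:3](C)C)=[O:5]>>C[Si](C)(C)O[C:9](=[CH2:2])[O:5][SiH:3](C)C` goes to the silicon. On the left Si3 sits on C2, C2 sits on the carbonyl carbon C9, and O5 is the carbonyl oxygen of the ester. The other oxygen on C9 carries the trimethylsilyl group, and it carries that group on both sides of the arrow. On the right Si3 sits on O5, and C2 is a methylene end joined to C9 by a double bond. Si3 keeps its two methyl groups and its hydrogen throughout. Si3-O5 forms and Si3-C2 breaks. C2-C9 rises to a double bond, and C9-O5 drops to a single bond. The step drawn here, read from left to right, is a 1,3-shift of a silyl group from carbon to oxygen.

Anyone with a pencil now wants to know how silicon gets across and what the trip costs. The forecaster pictured one concerted migration through a ring made of Si3, C2, C9 and O5. It reasoned that silicon would pass through a roughly five-coordinate arrangement on the way. The forecaster thought the hydrogen on Si3 would make silicon easier to reach than a third methyl group would. It argued that the trimethylsiloxy group on C9 would make O5 somewhat more willing to attack. An ester carbonyl should still be less basic than a ketone's. The forecaster reasoned that the tight angles forced at C2, C9 and O5 would keep the barrier up.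

The same picture gave it a view of the transition state. The forecaster expected Si3-C2 to be stretched well beyond its normal length there. It expected Si3-O5 to be substantially formed and yet long beside a settled single bond. Making and breaking at silicon should run largely in step, and the forecaster concluded that the transition state would be central.

What does the saddle point look like once it is actually optimised? The structure has a single imaginary frequency of 436i cm-1, the usual mark of a true saddle point for the chemist reading it. Of the stretching of the two forming and breaking bonds in the imaginary mode, Si3-C2 makes up 72%.

Take the bond that silicon gives up: the calculation has Si3-C2 measuring 1.91 Å at the reactant end of the path and Si3-C2 measuring 2.32 Å at the transition state. The forecast of 2.25 Å for Si3-C2 was 0.07 Å too short, which counts as a hit.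

Now the bond that silicon takes up, read from the far end of the path back to the saddle point: the optimised structures have Si3-O5 measuring 1.70 Å at the product end of the path and Si3-O5 measuring 1.93 Å at the transition state. The forecast of 1.95 Å for Si3-O5 was 0.02 Å too long, which counts as a hit.

Then comes the question a chemist planning a reaction asks next: how high is the climb? Unless something else is named, an energy here is an electronic energy at ωB97M-V/def2-TZVP on geometries from B3LYP-D3(BJ)/def2-SVP in the gas phase, and a barrier is counted from the reactant at its lowest located minimum. The balance of the step comes to a reaction energy of 4.3 kcal/mol in electronic energy between the separate, relaxed molecules of the two sides at ωB97M-V/def2-TZVP//B3LYP-D3(BJ)/def2-SVP in the gas phase. For the climb itself, the computed answer is a barrier in electronic energy above the reactant at its lowest located minimum at ωB97M-V/def2-TZVP//B3LYP-D3(BJ)/def2-SVP in the gas phase that comes to 34.5 kcal/mol. The blind forecast of 31.0 kcal/mol for the barrier in electronic energy above the reactant at its lowest located minimum at ωB97M-V/def2-TZVP//B3LYP-D3(BJ)/def2-SVP in the gas phase was 3.5 kcal/mol too low.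

That leaves the look of the transition state, and for this the electrons have to be counted. The charges are IAO charges and the bond orders are of Wiberg's kind, in the IAO basis, at B3LYP-D3(BJ)/def2-SVP. Silicon carries 0.97 e on Si3 at the reactant end of the path, then 1.08 e on Si3 at the transition state. The receiving oxygen carries -0.49 e on O5 at the reactant end of the path, then -0.56 e on O5 at the transition state. The carbon that silicon leaves carries -0.57 e on C2 at the reactant end of the path, then -0.55 e on C2 at the transition state.

How far have the bonds come? Around silicon the calculation shows Si3-O5 with a bond order of 0.43 and Si3-C2 with a bond order of 0.37. Along the ester backbone it shows C2-C9 with a bond order of 1.33 and C9-O5 with a bond order of 1.26. Si3-O5 has covered 57% of the way to its product bond order. Si3-C2 has covered 56% of the way to its product bond order. On average the two forming and breaking bonds stand at 56% of their change in bond order, with a synchronicity of 1.00 at the transition state. Along the path the bonds change in one stage. The blind forecast that the transition state would be central holds: the saddle point is central.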